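Let's start with what you can read straight off the drawing. Here is the step, with the reacting atoms labelled: `COC(=O)c1cccc[c:4]1[O:7][C:5](C)=[S:1]>>COC(=O)c1cccc[c:4]1[S:1][C:5](C)=[O:7]`. On the left you have a six-membered benzene ring. Its carbon C4 carries O7, and the ring carbon next to C4 carries a methyl ester group. O7 is bonded to C5, and C5 holds a methyl group and a double bond to S1. What do you find on the right? C4 now carries S1, S1 is bonded to C5, and C5 holds the same methyl group and a double bond to O7. The ester group stands where it stood.

So what must change? C4-S1 forms and C4-O7 breaks. O7-C5 rises to a double bond, and C5-S1 drops to a single bond.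

The step drawn here, read from left to right, is a 1,3 shift of an aryl group from oxygen to sulfur in O-aryl thiono compounds.

Two questions are open now. How high is the saddle point between these two structures? And is "the barrier" of this step one number, or several?

For this case, unless the sentence names something else, read every energy as electronic energy at ωB97M-V/def2-TZVP on geometries from B3LYP-D3(BJ)/def2-SVP in the gas phase and every barrier as measured from the reactant at its lowest located minimum. With that settled, the step has a 40.5 kcal/mol barrier above the reactant at its lowest located minimum, in electronic energy at ωB97M-V/def2-TZVP//B3LYP-D3(BJ)/def2-SVP in the gas phase.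

Now hold the atoms where they are and change just the way the energy is worked out. What happens to the number? One set of structures, the saddle point and the minima on both sides as optimised at B3LYP-D3(BJ)/def2-SVP, gives a barrier in electronic energy above the reactant at its lowest located minimum in the gas phase of 39.2 kcal/mol at B3LYP-D3(BJ)/def2-SVP, 37.3 kcal/mol at B3LYP-D3(BJ)/def2-TZVP, 42.7 kcal/mol at M06-2X/6-311+G(d,p), 43.1 kcal/mol at M06-2X/def2-TZVP and 40.5 kcal/mol at ωB97M-V/def2-TZVP.

How far does each of these move from the level that produced the structures? Take them one at a time. For the first, set against B3LYP-D3(BJ)/def2-SVP, B3LYP-D3(BJ)/def2-TZVP//B3LYP-D3(BJ)/def2-SVP lowers the barrier, counted from the reactant at its lowest located minimum, by 1.9 kcal/mol; both barriers are in electronic energy in the gas phase. For the second, set against B3LYP-D3(BJ)/def2-SVP, M06-2X/6-311+G(d,p)//B3LYP-D3(BJ)/def2-SVP raises the barrier, counted from the reactant at its lowest located minimum, by 3.5 kcal/mol; both barriers are in electronic energy in the gas phase. For the third, set against B3LYP-D3(BJ)/def2-SVP, M06-2X/def2-TZVP//B3LYP-D3(BJ)/def2-SVP raises the barrier, counted from the reactant at its lowest located minimum, by 3.9 kcal/mol; both barriers are in electronic energy in the gas phase.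

And where does the step lead, once the sulfur holds the ring?

The step shows a -8.8 kcal/mol reaction energy between the minima at the two ends of the path, in electronic energy at B3LYP-D3(BJ)/def2-SVP in the gas phase.

The step has a -9.9 kcal/mol reaction energy between the minima at the two ends of the path, in electronic energy at ωB97M-V/def2-TZVP//B3LYP-D3(BJ)/def2-SVP in the gas phase.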